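Trust the drawing and nothing else yet. At the reactant end of the path stand two separate molecules, and no bond between them has formed: `C=C[C:6](C(=O)OC)=[N+:3]=[N-:9].CO[C:8]#[C:7]C>>C=C[C@@:6]1(C(=O)OC)[N:3]=[N:9][C:8](OC)=[C:7]1C`. As drawn, from left to right, this step is a 1,3-dipolar cycloaddition of a diazo compound to an alkyne.

Check the atoms one by one. C6 carries a vinyl group and the ester group, and it is joined by a double bond to N3. N3 bears the formal positive charge, and the terminal N9 bears the formal negative charge. In the alkyne, C7 and C8 share a triple bond; C7 holds the methyl group and C8 the methoxy group. Read the right-hand side with equal care. The new connections are C6-C7 and N9-C8, so two bonds form. C6-N3 drops to a single bond. C7-C8 stands as a double bond on the right. The drawn product holds a ring of five atoms: C6, N3, N9, C8 and C7. C6 now has four different neighbours: the vinyl group, the ester group, N3 and C7.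

The drawing settles no height and no place on the path, and a number means nothing until its terms are named. Bond orders are Wiberg bond orders in the IAO basis. Energies are given in electronic energy at B3LYP-D3(BJ)/def2-SVP in the gas phase and a barrier is counted from the complex of the two partners, unless something else is named. The optimised transition state is s-trans: the oxygen of the non-reacting carbonyl group on C6 lies on the side of its bond to C6 away from the double bond C6-N3.

How high is the saddle point on the way to C6-C7 and N9-C8? The calculation puts it at a barrier of 25.4 kcal/mol above the complex of the two partners, in electronic energy at B3LYP-D3(BJ)/def2-SVP in the gas phase. A second calculation gives a barrier of 28.1 kcal/mol above the complex of the two partners, in electronic energy at ωB97M-V/def2-TZVP//B3LYP-D3(BJ)/def2-SVP in the gas phase.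

Where on the path does that saddle point stand? 31% of the stretch of the path in which the bonds change lies before the transition state. And how far have the two forming bonds moved when the atoms reach it? At the transition state the two forming bonds stand, on average, at 27% of their change in bond order; under 40% counts as early and over 60% as late, so it is early; the per cent of the stretch measures something else, the place on the way. Along the path the bonds change in one stage.

What do C6-C7 and N9-C8 look like once the saddle point lies behind them? At 50% of the stretch of the path in which the bonds change, the electronic energy at B3LYP-D3(BJ)/def2-SVP in the gas phase is 19.7 kcal/mol above the complex of the two partners, with C6-C7 at 2.17 Å (bond order 0.47), N9-C8 at 1.95 Å (0.56).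

Do C6-C7 and N9-C8 ever reach the bond order of real bonds within the stretch? At 96% of that stretch the energy is -27.0 kcal/mol, with C6-C7 at 1.66 Å (bond order 0.90), N9-C8 at 1.50 Å (1.00).

The point at 96% of that stretch is not the path's end: its energy stands 13.4 kcal/mol above the minimum at the product end of the path. For the whole step the calculation finds a reaction energy that comes to -40.4 kcal/mol between the minima at the two ends of the path, in electronic energy at B3LYP-D3(BJ)/def2-SVP in the gas phase.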